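In `[CH3:5][OH:9].CC(C)[N:8]=[CH2:3]>>[CH2:5]=[O:9].CC(C)[NH:8][CH3:3]`, the bonds to be made are H5-C3 and H9-N8, and the bonds to be broken are H5-C5 and O9-H9. H5 leaves C5 for C3, and H9 leaves O9 for N8. C5-O9 rises to a double bond and C3-N8 drops to a single bond. The alcohol `CO` ends as `C=O`, and the imine `C=NC(C)C` ends as `CNC(C)C`. As drawn, from left to right, this step is an uncatalysed transfer of two hydrogens from an alcohol to an imine.

How high is the saddle point that carries these bond changes, and what energy separates the two sides? The saddle point and the minima on both sides were optimised at B3LYP-D3(BJ)/def2-SVP, and every other level named here is a single point on those geometries. The level is B3LYP-D3(BJ)/def2-SVP in the gas phase and the energies are given in electronic energy, unless something else is named; a barrier is counted from the separated molecules. For the geometry's own level, the calculation finds a barrier of 18.3 kcal/mol in electronic energy above the separated molecules at B3LYP-D3(BJ)/def2-SVP in the gas phase. Beside it stands a reaction energy in electronic energy between the separate, relaxed molecules of the two sides at B3LYP-D3(BJ)/def2-SVP in the gas phase that comes to -3.7 kcal/mol.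

How far do these two numbers differ from level to level? Take B3LYP/def2-SVP as the first single point. Here the saddle point lies at a barrier of 23.9 kcal/mol in electronic energy above the separated molecules at B3LYP/def2-SVP//B3LYP-D3(BJ)/def2-SVP in the gas phase. The two sides are separated by a reaction energy in electronic energy between the separate, relaxed molecules of the two sides at B3LYP/def2-SVP//B3LYP-D3(BJ)/def2-SVP in the gas phase that comes to -3.0 kcal/mol. Set against B3LYP-D3(BJ)/def2-SVP, B3LYP/def2-SVP//B3LYP-D3(BJ)/def2-SVP raises the barrier, counted from the separated molecules, by 5.5 kcal/mol, both in electronic energy in the gas phase.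

What does the next name, M06-2X/6-31G(d), give for the same pair of questions? Its answer to the first is a barrier of 26.7 kcal/mol in electronic energy above the separated molecules at M06-2X/6-31G(d)//B3LYP-D3(BJ)/def2-SVP in the gas phase. Its answer to the second is a reaction energy in electronic energy between the separate, relaxed molecules of the two sides at M06-2X/6-31G(d)//B3LYP-D3(BJ)/def2-SVP in the gas phase that comes to -3.1 kcal/mol. Set against B3LYP-D3(BJ)/def2-SVP, M06-2X/6-31G(d)//B3LYP-D3(BJ)/def2-SVP raises the barrier, counted from the separated molecules, by 8.4 kcal/mol, both in electronic energy in the gas phase.

The same name with another basis set comes next, so what does M06-2X/6-311+G(d,p) give? The saddle point now stands at a barrier of 29.6 kcal/mol in electronic energy above the separated molecules at M06-2X/6-311+G(d,p)//B3LYP-D3(BJ)/def2-SVP in the gas phase. For the two sides there is a reaction energy in electronic energy between the separate, relaxed molecules of the two sides at M06-2X/6-311+G(d,p)//B3LYP-D3(BJ)/def2-SVP in the gas phase that comes to -1.0 kcal/mol. Set against B3LYP-D3(BJ)/def2-SVP, M06-2X/6-311+G(d,p)//B3LYP-D3(BJ)/def2-SVP raises the barrier, counted from the separated molecules, by 11.3 kcal/mol, both in electronic energy in the gas phase.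

And with a third basis set, M06-2X/def2-TZVP? This single point yields a barrier of 29.6 kcal/mol in electronic energy above the separated molecules at M06-2X/def2-TZVP//B3LYP-D3(BJ)/def2-SVP in the gas phase. Alongside it comes a reaction energy in electronic energy between the separate, relaxed molecules of the two sides at M06-2X/def2-TZVP//B3LYP-D3(BJ)/def2-SVP in the gas phase that comes to -0.9 kcal/mol. Set against B3LYP-D3(BJ)/def2-SVP, M06-2X/def2-TZVP//B3LYP-D3(BJ)/def2-SVP raises the barrier, counted from the separated molecules, by 11.3 kcal/mol, both in electronic energy in the gas phase.

One name remains open: what does ωB97M-V/def2-TZVP give for the saddle point and for the two sides? The computed saddle point has a barrier of 30.1 kcal/mol in electronic energy above the separated molecules at ωB97M-V/def2-TZVP//B3LYP-D3(BJ)/def2-SVP in the gas phase. The two sides stand apart by a reaction energy in electronic energy between the separate, relaxed molecules of the two sides at ωB97M-V/def2-TZVP//B3LYP-D3(BJ)/def2-SVP in the gas phase that comes to -2.0 kcal/mol. Set against B3LYP-D3(BJ)/def2-SVP, ωB97M-V/def2-TZVP//B3LYP-D3(BJ)/def2-SVP raises the barrier, counted from the separated molecules, by 11.7 kcal/mol, both in electronic energy in the gas phase.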